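Let us begin at the reactant end of the path and put the structure on the board: `CC(C)(c1cccc(Cl)c1)[S@@H+:9][SiH2-:7]`. We read it outward from S9. This sulfur carries three neighbours: H9, Si7 and a tertiary carbon. That carbon bears two methyl groups and a benzene ring, and the ring has a chlorine at a meta position. S9 wears a formal plus charge and Si7 a formal minus charge, and Si7 holds two hydrogens beside its link to S9. The labels sit on two atoms alone: S9 and Si7, with H9 named after the sulfur it starts on. The methyl groups, the ring and the chlorine carry none.

Now we write the whole step as drawn: `CC(C)(c1cccc(Cl)c1)[S@@H+:9][SiH2-:7]>>CC(C)(c1cccc(Cl)c1)[S:9][SiH3:7]`. As drawn, from left to right, this step is a shift of a hydrogen from sulfur to silicon in the Lewis adduct of a silylene with a single thiol molecule, the second half of the insertion into the S-H bond, computed in the gas phase.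

Let us go across the arrow atom by atom. Si7-H9 forms and S9-H9 breaks. On the right, S9 has two neighbours, the tertiary carbon and Si7, and it stands without a formal charge. Si7 has four neighbours there, three hydrogens and S9, and it too stands without a formal charge. S9 and Si7 are linked on both sides of the arrow, and S9 keeps its tertiary carbon on both sides as well. H9 is the one atom that changes partners.

For the numbers along this path we agree on a convention: unless the sentence names something else, read every energy as electronic energy at B3LYP-D3(BJ)/def2-SVP in the gas phase and every barrier as measured from the minimum at the reactant end of the path. Bond orders are Wiberg bond orders in the IAO basis.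

We keep our eyes on H9 and its two partners, S9 and Si7, and we take stock of S9-H9 and Si7-H9 at a point on the climb. At 23% of the stretch of the path in which the bonds change, the electronic energy at B3LYP-D3(BJ)/def2-SVP in the gas phase is 13.0 kcal/mol above the minimum at the reactant end of the path, with Si7-H9 at 2.02 Å (bond order 0.15), S9-H9 at 1.39 Å (0.82).

Where does the transition state lie? The transition state is reached at 63% of the stretch of the path in which the bonds change.

How high does the path stand there? The calculation gives a barrier of 16.1 kcal/mol in electronic energy above the minimum at the reactant end of the path at B3LYP-D3(BJ)/def2-SVP in the gas phase. Beside it stands a barrier of 19.6 kcal/mol in electronic energy above the minimum at the reactant end of the path at ωB97M-V/def2-TZVP//B3LYP-D3(BJ)/def2-SVP in the gas phase.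

How far have the bond changes come at this saddle point? Judged by how far the bond changes have come at the transition state, 59% on average (under 40% early, over 60% late), the transition state is central; the per cent of the stretch says where it lies on the way, which is another measure. The path has a single stage.

We return to S9-H9 and Si7-H9 at the saddle point itself. At 63% of the stretch of the path in which the bonds change, the electronic energy at B3LYP-D3(BJ)/def2-SVP in the gas phase is 16.1 kcal/mol above the minimum at the reactant end of the path, with Si7-H9 at 1.64 Å (bond order 0.55), S9-H9 at 1.63 Å (0.42). From the point at 63% of that stretch the energy has 60.4 kcal/mol yet to fall to the minimum at the product end of the path. The whole step comes out with a reaction energy of -44.3 kcal/mol in electronic energy between the minima at the two ends of the path at B3LYP-D3(BJ)/def2-SVP in the gas phase.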